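Notes to self on the four-ring closure between `C/C=C\N` and `N=C=O`, full labelled equation `C/[CH:8]=[CH:4]\N.N=[C:5]=[O:3]>>[H]/N=[C:5]1\[O:3][CH:4](N)[CH:8]1C`.

What sits where, as drawn. C4 carries the amino group and is double-bonded to C8. C8 carries the methyl group. In the other partner C5 is the middle carbon, double-bonded to O3 on one side and to an imine-type nitrogen on the other. Two new bonds are needed: C8-C5 forms and C4-O3 forms. The four reacting atoms then make up a four-membered ring, and the nitrogen on C5 stays outside the ring as an imine. In the drawn product C4-C8 drops to a single bond, and so does C5-O3.

Now the blind forecast, made from the structures alone. The forecaster reasoned that the amino group on C4 pushes electron density onto C8. It thought that C5 would be the electrophilic end, because two heteroatoms flank it. The carbon-carbon contact was therefore expected to come ahead of the carbon-oxygen closure. The forecaster pictured positive charge building on C4 and negative charge spreading over the nitrogen and oxygen of the other partner. It reasoned that O3 would swing onto C4 only afterwards, at almost no cost. The forecaster assumed a single saddle point placed on the carbon-carbon coordinate, so it expected an early transition state. It expected the path to run through a plateau and thus in two stages. For the height of the climb, the forecaster argued that a strong nucleophile meeting a good electrophile should keep the cost down, and that lost conjugation and the small ring would add something back.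

Conventions, so I do not mix things up later: what follows is electronic energy at B3LYP-D3(BJ)/def2-SVP in the gas phase wherever nothing else is named, with each barrier counted from the complex of the two partners. Also, charges are IAO charges and bond orders are Wiberg bond orders in the IAO basis.

Walking the path from the reactant end. What to look at near the start of the stretch is how the two contacts stand and what has been paid in energy: at 1% of the stretch of the path in which the bonds change the electronic energy at B3LYP-D3(BJ)/def2-SVP in the gas phase is 11.5 kcal/mol above the complex of the two partners, with C8-C5 at 2.41 Å (bond order 0.09), C4-O3 at 2.75 Å (0.01).

Next thing to check is the region around the top, again both contacts side by side. The calculation gives that at 50% of that stretch the energy is 30.1 kcal/mol, with C8-C5 at 1.65 Å (bond order 0.74), C4-O3 at 2.38 Å (0.09).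

Where is the saddle point on this stretch? The transition state lies at 49% of the stretch of the path in which the bonds change. On its position: the blind forecast that the transition state would be early does not hold: judged by how far the bond changes have come, the transition state is central.

Do the two new bonds go jointly or one by one? On the sequence: the forecast that C8-C5 would change before C4-O3 along the path holds: along the path C8-C5 changes before C4-O3. On the shape of the path: the forecast that the path would run in two stages does not hold: the path runs in one stage.

How high is the climb? The calculation gives a barrier of 30.2 kcal/mol in electronic energy above the complex of the two partners at B3LYP-D3(BJ)/def2-SVP in the gas phase. Single points on the same geometries give a barrier of 27.1 kcal/mol in electronic energy above the complex of the two partners at ωB97M-V/def2-TZVP//B3LYP-D3(BJ)/def2-SVP in the gas phase. On the height: the blind forecast of 12.0 kcal/mol for the barrier in electronic energy above the complex of the two partners at B3LYP-D3(BJ)/def2-SVP in the gas phase came out 18.2 kcal/mol too low.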